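The forecaster thought of one chain with a diene at one end and a lone alkene at the other. Here is that chain, and what it becomes: `OC/[C:3](=[CH:2]\CCCC[CH:7]=[CH2:9])[CH:6]=[CH2:1]>>OC[C:3]1=[CH:6][CH2:1][CH2:9][C@@H:7]2CCCC[C@H:2]21`. The step drawn here, read from left to right, is an intramolecular Diels-Alder reaction.

Before any reasoning, read the drawing with me. C3 carries the hydroxymethyl group and sits between C2 and C6. The drawn double bonds C1-C6 and C2-C3 make up the diene. A tether of four methylene groups joins C2 to C7, and C7-C9 is the terminal double bond. Across the step, C2-C7 and C1-C9 form as new bonds. C3-C6 rises to a double bond, while C2-C3, C6-C1 and C7-C9 each drop to a single bond. The product carries two six-membered rings that share one bond, with the hydroxymethyl group still on C3. The saddle point on this path is trans.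

Now put yourself in the forecaster's place, with no calculation at hand. How high should the climb be? The forecaster reasoned that neither the diene nor the alkene was activated. It expected the hydroxymethyl group to act as a weak donor that would do little to the diene. It also expected a cost for bringing the tether into a ring. The forecaster guessed a figure for the barrier from these thoughts.

What about the two new bonds? The forecaster reasoned that the tether would pull C2 and C7 together. It expected C2-C7 to be the shorter of the two at the transition state, and it expected C1-C9 to stay at a longer distance.

And where on the path should the saddle point sit? The forecaster pictured both distances as well short of finished bonds yet well inside mere contact. It concluded that the transition state would be central.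

Now let us open the calculation. Keep one convention in mind: unless the sentence names something else, read every energy as electronic energy at ωB97M-V/def2-TZVP on geometries from B3LYP-D3(BJ)/def2-SVP in the gas phase and every barrier as measured from the minimum at the reactant end of the path.

How high is the climb? The calculation gives a barrier of 22.0 kcal/mol in electronic energy above the minimum at the reactant end of the path at ωB97M-V/def2-TZVP//B3LYP-D3(BJ)/def2-SVP in the gas phase. The blind forecast of 27.0 kcal/mol for the barrier in electronic energy above the minimum at the reactant end of the path at ωB97M-V/def2-TZVP//B3LYP-D3(BJ)/def2-SVP in the gas phase was 5.0 kcal/mol too high.

Between the two ends of the step you also have a -43.1 kcal/mol reaction energy in electronic energy between the minima at the two ends of the path at ωB97M-V/def2-TZVP//B3LYP-D3(BJ)/def2-SVP in the gas phase.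

Next, the geometry of the saddle point. The optimised structure has C2-C7 at 2.30 Å at the transition state. The forecast of 2.15 Å for C2-C7 was 0.15 Å too short, which counts as a hit.

Turn to the other new bond, and you find C1-C9 at 2.27 Å. The forecast of 2.35 Å for C1-C9 was 0.08 Å too long, which counts as a hit.

For scale, the finished product has C2-C7 at 1.55 Å at the product end of the path and C1-C9 at 1.55 Å.

A second convention applies from here on: by bond order is meant the Wiberg bond order in the IAO basis, by charge the IAO charge, at B3LYP-D3(BJ)/def2-SVP.

What do the electrons show at the saddle point? The new bonds appear with C2-C7 with a bond order of 0.31 at the transition state and C1-C9 with a bond order of 0.35. The three old double bonds stand with C2-C3 with a bond order of 1.48, C6-C1 with a bond order of 1.54 and C7-C9 with a bond order of 1.56. At the centre of the diene you read C3-C6 with a bond order of 1.33.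

What of the two terminal carbons? The reactant has -0.29 e on C1 at the reactant end of the path and -0.31 e on C9. The saddle point has -0.26 e on C1 at the transition state and -0.28 e on C9.

How far have the new bonds come? C2-C7 has made 32% of its change in bond order, and C1-C9 has made 35% of its change in bond order. C1-C9 and C2-C7 are about equally far along at the transition state. On average the two forming bonds stand at 34% of their change in bond order at the transition state, and the calculation adds a synchronicity of 0.96 at the transition state. Along the path the bonds change in one stage.

So where on the path does the saddle point stand? The blind forecast that the transition state would be central does not hold: the saddle point is early.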